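`CCC(C)(C)[C:4]#[CH:6].Cl[B:2](Cl)[Cl:7]`

C6-B2 and C4-Cl7 have to be made and B2-Cl7 has to be broken in `CCC(C)(C)[C:4]#[CH:6].Cl[B:2](Cl)[Cl:7]>>CCC(C)(C)/[C:4](=[CH:6]/[B:2](Cl)Cl)[Cl:7]`. The step drawn here, read from left to right, is a haloboration of an alkyne, boron and the halogen adding to one side over four centres.

What are the two molecules? The alkyne `[CH:6]#[C:4]C(C)(C)CC` has its triple bond between C6 and C4, at the end of the chain. C6 carries one hydrogen. C4 carries a quaternary carbon, and that carbon bears two methyl groups and an ethyl group. The other molecule, `Cl[B:2](Cl)[Cl:7]`, is boron trichloride: B2 carries three chlorine atoms, and Cl7 is one of them.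

Which atom goes to which carbon? Boron goes to C6, the end carbon with the hydrogen. Cl7 goes to C4, the carbon next to the quaternary centre, and B2-Cl7 breaks.

What is new in the product `CCC(C)(C)/[C:4]([Cl:7])=[CH:6]/[B:2](Cl)Cl`? C6-C4 is a double bond there. C6 now bears B2, which keeps two chlorine atoms, and C4 now bears Cl7. Across the double bond, B2 and Cl7 stand cis.

Counted from the separated molecules: electronic energies, gas phase, geometries from B3LYP-D3(BJ)/def2-SVP throughout. At B3LYP-D3(BJ)/def2-SVP this step's barrier is 3.9 kcal/mol, at ωB97M-V/def2-TZVP 8.6 kcal/mol: a move by +4.7 kcal/mol. That move has a median of +4.2 kcal/mol in its class (53 steps computed alike) and runs from +2.6 kcal/mol to +4.9 kcal/mol in eight of ten: this step lies inside that span. For a next step of this class computed alike, add the class's median to its barrier at B3LYP-D3(BJ)/def2-SVP and allow 1.6 kcal/mol either way for the barrier at ωB97M-V/def2-TZVP: in the class itself that held for eight of ten or more of the steps. Left as it stands, this step's 3.9 kcal/mol at B3LYP-D3(BJ)/def2-SVP lies 4.7 kcal/mol from its barrier at ωB97M-V/def2-TZVP; the sum with the median, 8.1 kcal/mol, is 0.5 kcal/mol off, within the allowance. This step is one of the 53 steps counted.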